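`CCC(=O)C(C)(C)[C:9]#[CH:7].C[S:5][OH:8]>>CCC(=O)C(C)(C)[C:9](=[CH2:7])[S@:5](C)=[O:8]`

`CC(C)(c1cccc(Cl)c1)[C:9]#[CH:7].C[S:5][OH:8]>>CC(C)(c1cccc(Cl)c1)[C:9](=[CH2:7])[S@@:5](C)=[O:8]`

The two reactions drawn here belong to one class: read from left to right, each is a syn addition of a sulfenic acid to an alkyne over five centres, giving the vinyl sulfoxide.

The single change between the two structures is one group on the alkyne: a propanoyl group in the propanoyl member, a 3-chlorophenyl group in the 3-chlorophenyl member. The rest of the drawing is shared. In each alkyne, C7 is the terminal carbon and carries one hydrogen, and C9 is the inner alkyne carbon. C9 is bonded to a quaternary carbon bearing two methyl groups and the varied group. The varied group therefore stands on the carbon next to C9 and on no reacting atom.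

In the propanoyl member, this group makes the alkyne partner a ketone: its carbonyl carbon is bonded to the quaternary carbon and carries an ethyl group. In the 3-chlorophenyl member, a benzene ring is bonded to the quaternary carbon, and the chlorine stands meta to that bond.

The other reactant in both is methyl sulfenic acid, with the methyl group on S5, S5 bonded to O8, and O8 bonded to H8. In both members, C7-H8 forms, C9-S5 forms and O8-H8 breaks. The C7-C9 triple bond is drawn as a double bond in the product, and the sulfur-oxygen bond is drawn double there. Each product is a vinyl sulfoxide: C9 bears S5, which keeps its methyl group and O8, and C7 is a terminal methylene carbon.

The barriers are given at B3LYP-D3(BJ)/def2-SVP, in the gas phase, all of them; which barrier is the lower is said only for gaps over 1.0 kcal/mol; either member's barrier starts from the separated molecules; both kinds of energy are computed on one set of geometries, optimised at B3LYP-D3(BJ)/def2-SVP, with the harmonic frequencies from there; a free energy here means 298.15 K and an ideal gas at 1 atm for every molecule; the free energy, unlike the electronic energy, counts that two separate molecules give up free motion to reach one saddle point.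

The barriers in electronic energy are 4.8 kcal/mol for the propanoyl member and 3.2 kcal/mol for the 3-chlorophenyl member: the two lie 1.6 kcal/mol apart, and the 3-chlorophenyl member has the lower barrier.

In free energy one finds a barrier of 17.0 kcal/mol for the propanoyl member and of 15.8 kcal/mol for the 3-chlorophenyl member; the gap is 1.2 kcal/mol, and the lower barrier is the 3-chlorophenyl member's.

The propanoyl member's barrier moves by +12.2 kcal/mol from electronic energy to free energy, the 3-chlorophenyl member's by +12.6 kcal/mol: the gap (the 3-chlorophenyl member's barrier less the propanoyl member's) goes from -1.6 kcal/mol to -1.2 kcal/mol and so moves by 0.4 kcal/mol.

With 212 pairs of 169 reactions of this class counted, a gap moves by 0.3 kcal/mol in the median where a barrier moves by 10.8 kcal/mol (sizes alone), and by 0.7 kcal/mol or less in eight pairs of ten; of the 99 pairs whose gap is called in electronic energy, the order in free energy is the same in 86, the reverse in none and too close to call in 13; this pair is among those counted.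

If a further pair of this class is in question, the estimate of the gap in free energy is the gap in electronic energy, to within 0.7 kcal/mol in eight cases of ten; the barriers themselves move at least twice as far: 10.8 kcal/mol in the median against 0.3 kcal/mol; what is counted is what the change of the kind of energy does to a pair's gap, not the error of the harmonic treatment.

With 0.4 kcal/mol, the move of this pair's gap lies within the allowance of 0.7 kcal/mol; the pair's order holds: the 3-chlorophenyl member has the lower barrier in electronic energy and in free energy.

How often such an estimate holds was counted on some computed cases of the class; for further cases it may hold less often.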